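In `FC(F)(F)[C:7]1=[C:5](C(F)(F)F)[C@:1]2(c3ccco3)O[C@H:8]1[CH:3]=[CH:2]2>>FC(F)(F)[C:7]#[C:5]C(F)(F)F.c1coc(-[c:1]2o[cH:8][cH:3][cH:2]2)c1`, the bonds that have to break are C1-C5 and C8-C7, and no bond forms between atoms that were apart. The step drawn here, read from left to right, is a retro-Diels-Alder loss of an alkyne from a 7-oxanorbornadiene to a furan. In the reactant, an oxygen bridge joins C1 and C8, C1 also carries a furan ring that stays intact, and C5 and C7 each carry a trifluoromethyl group. Once C1-C5 and C8-C7 are gone, the two-carbon unit leaves as the alkyne, and C7-C5 rises to a triple bond. What remains is a five-membered ring of C1, C2, C3, C8 and the oxygen. In that ring, C1-C2 rises to a double bond, C3-C8 rises to a double bond and C2-C3 drops to a single bond. The second product is therefore two furan rings joined through C1.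

How high is the saddle point on the way to these products, and how far does that number differ from level to level? What energy separates the two sides? The saddle point and the minima on both sides were optimised at B3LYP-D3(BJ)/def2-SVP, and every other level here is a single point on those structures. Energies are given in electronic energy at B3LYP-D3(BJ)/def2-SVP in the gas phase, unless something else is named, and a barrier is counted from the reactant at its lowest located minimum.

The geometry's own level yields a barrier in electronic energy above the reactant at its lowest located minimum at B3LYP-D3(BJ)/def2-SVP in the gas phase that comes to 27.8 kcal/mol. The first single point gives a barrier in electronic energy above the reactant at its lowest located minimum at B3LYP-D3(BJ)/6-31G(d)//B3LYP-D3(BJ)/def2-SVP in the gas phase that comes to 29.2 kcal/mol. A new functional enters with a barrier in electronic energy above the reactant at its lowest located minimum at M06-2X/6-31G(d)//B3LYP-D3(BJ)/def2-SVP in the gas phase that comes to 34.2 kcal/mol. The next entry is a barrier in electronic energy above the reactant at its lowest located minimum at M06-2X/def2-TZVP//B3LYP-D3(BJ)/def2-SVP in the gas phase that comes to 30.9 kcal/mol. The series continues with a barrier in electronic energy above the reactant at its lowest located minimum at ωB97M-V/def2-TZVP//B3LYP-D3(BJ)/def2-SVP in the gas phase that comes to 35.5 kcal/mol. It closes with a barrier in electronic energy above the reactant at its lowest located minimum at ωB97X-D/def2-TZVP//B3LYP-D3(BJ)/def2-SVP in the gas phase that comes to 34.0 kcal/mol.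

Now the two ends of the path, taken in the same sequence. The geometry's own level puts the products at a reaction energy in electronic energy between the separate, relaxed molecules of the two sides at B3LYP-D3(BJ)/def2-SVP in the gas phase that comes to 19.0 kcal/mol. The first single point yields a reaction energy in electronic energy between the separate, relaxed molecules of the two sides at B3LYP-D3(BJ)/6-31G(d)//B3LYP-D3(BJ)/def2-SVP in the gas phase that comes to 20.9 kcal/mol. Next stands a reaction energy in electronic energy between the separate, relaxed molecules of the two sides at M06-2X/6-31G(d)//B3LYP-D3(BJ)/def2-SVP in the gas phase that comes to 23.2 kcal/mol. Then comes a reaction energy in electronic energy between the separate, relaxed molecules of the two sides at M06-2X/def2-TZVP//B3LYP-D3(BJ)/def2-SVP in the gas phase that comes to 16.6 kcal/mol. The fifth entry is a reaction energy in electronic energy between the separate, relaxed molecules of the two sides at ωB97M-V/def2-TZVP//B3LYP-D3(BJ)/def2-SVP in the gas phase that comes to 22.9 kcal/mol. The sixth is a reaction energy in electronic energy between the separate, relaxed molecules of the two sides at ωB97X-D/def2-TZVP//B3LYP-D3(BJ)/def2-SVP in the gas phase that comes to 18.4 kcal/mol.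

How far does each single point stand from the geometry's own barrier? For the first of them, in electronic energy in the gas phase, the change from B3LYP-D3(BJ)/def2-SVP to B3LYP-D3(BJ)/6-31G(d)//B3LYP-D3(BJ)/def2-SVP raises the barrier, counted from the reactant at its lowest located minimum, by 1.5 kcal/mol. For the second, in electronic energy in the gas phase, the change from B3LYP-D3(BJ)/def2-SVP to M06-2X/6-31G(d)//B3LYP-D3(BJ)/def2-SVP raises the barrier, counted from the reactant at its lowest located minimum, by 6.4 kcal/mol. For the third, in electronic energy in the gas phase, the change from B3LYP-D3(BJ)/def2-SVP to M06-2X/def2-TZVP//B3LYP-D3(BJ)/def2-SVP raises the barrier, counted from the reactant at its lowest located minimum, by 3.1 kcal/mol. For the fourth, in electronic energy in the gas phase, the change from B3LYP-D3(BJ)/def2-SVP to ωB97M-V/def2-TZVP//B3LYP-D3(BJ)/def2-SVP raises the barrier, counted from the reactant at its lowest located minimum, by 7.7 kcal/mol. For the fifth, in electronic energy in the gas phase, the change from B3LYP-D3(BJ)/def2-SVP to ωB97X-D/def2-TZVP//B3LYP-D3(BJ)/def2-SVP raises the barrier, counted from the reactant at its lowest located minimum, by 6.2 kcal/mol.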